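The bonds to be made and broken stand in `FC(F)(F)/[C:3](=[CH:4]/[C:5](c1ccccc1)=[CH2:6])[CH3:7]>>FC(F)(F)[C:3](/[CH:4]=[C:5](/c1ccccc1)[CH3:6])=[CH2:7]`: H7-C6 forms and H7-C7 breaks. C7 is the methyl carbon on C3, the atom that also carries the trifluoromethyl group. C6 is the methylene end on C5, the atom that carries the phenyl ring. The carbon chain between them changes too: C7-C3 rises to a double bond, C4-C5 rises to a double bond, C3-C4 drops to a single bond and C5-C6 drops to a single bond.

The step drawn here, read from left to right, is a [1,5]-sigmatropic hydrogen shift.

The saddle point and the minima on both sides were optimised at B3LYP-D3(BJ)/def2-SVP, and every other level here is a single point on those geometries. What has to be known? How high is the saddle point at the geometry's own level? What does each single point give for the barrier, and how far does each stand from the geometry's own value?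

Unless something else is named, an energy here is an electronic energy at B3LYP-D3(BJ)/def2-SVP in the gas phase, and a barrier is counted from the reactant at its lowest located minimum. The calculation gives the step a 33.6 kcal/mol barrier in electronic energy above the reactant at its lowest located minimum at B3LYP-D3(BJ)/def2-SVP in the gas phase. Is that number tied to its level? On those structures, another single point returns a 32.9 kcal/mol barrier in electronic energy above the reactant at its lowest located minimum at B3LYP/def2-SVP//B3LYP-D3(BJ)/def2-SVP in the gas phase. A new pair of single points opens with a 31.8 kcal/mol barrier in electronic energy above the reactant at its lowest located minimum at PBE0-D3(BJ)/def2-SVP//B3LYP-D3(BJ)/def2-SVP in the gas phase. Its companion brings a 32.5 kcal/mol barrier in electronic energy above the reactant at its lowest located minimum at PBE0-D3(BJ)/def2-TZVP//B3LYP-D3(BJ)/def2-SVP in the gas phase. The remaining pair opens with a 37.2 kcal/mol barrier in electronic energy above the reactant at its lowest located minimum at M06-2X/6-31G(d)//B3LYP-D3(BJ)/def2-SVP in the gas phase. It closes with a 37.6 kcal/mol barrier in electronic energy above the reactant at its lowest located minimum at M06-2X/def2-TZVP//B3LYP-D3(BJ)/def2-SVP in the gas phase.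

And how do the two ends of the step lie? Between `C=C(/C=C(\C)C(F)(F)F)c1ccccc1` and `C=C(/C=C(\C)c1ccccc1)C(F)(F)F` the calculation has a reaction energy of 1.5 kcal/mol in electronic energy between the separate, relaxed molecules of the two sides at B3LYP-D3(BJ)/def2-SVP in the gas phase. The single points, in the order already taken, begin with a reaction energy of 0.4 kcal/mol in electronic energy between the separate, relaxed molecules of the two sides at B3LYP/def2-SVP//B3LYP-D3(BJ)/def2-SVP in the gas phase. Then comes a reaction energy of 1.5 kcal/mol in electronic energy between the separate, relaxed molecules of the two sides at PBE0-D3(BJ)/def2-SVP//B3LYP-D3(BJ)/def2-SVP in the gas phase. Its companion brings a reaction energy of 1.3 kcal/mol in electronic energy between the separate, relaxed molecules of the two sides at PBE0-D3(BJ)/def2-TZVP//B3LYP-D3(BJ)/def2-SVP in the gas phase. The remaining pair opens with a reaction energy of 1.3 kcal/mol in electronic energy between the separate, relaxed molecules of the two sides at M06-2X/6-31G(d)//B3LYP-D3(BJ)/def2-SVP in the gas phase. It closes with a reaction energy of 1.3 kcal/mol in electronic energy between the separate, relaxed molecules of the two sides at M06-2X/def2-TZVP//B3LYP-D3(BJ)/def2-SVP in the gas phase.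

How far, then, does each single point stand from the barrier at the geometry's own level? The levels keep their order. Set against B3LYP-D3(BJ)/def2-SVP, B3LYP/def2-SVP//B3LYP-D3(BJ)/def2-SVP moves the barrier, counted from the reactant at its lowest located minimum, by 0.7 kcal/mol, which counts as about the same, both in electronic energy in the gas phase. For the next level, set against B3LYP-D3(BJ)/def2-SVP, PBE0-D3(BJ)/def2-SVP//B3LYP-D3(BJ)/def2-SVP lowers the barrier, counted from the reactant at its lowest located minimum, by 1.8 kcal/mol, both in electronic energy in the gas phase. With its companion, set against B3LYP-D3(BJ)/def2-SVP, PBE0-D3(BJ)/def2-TZVP//B3LYP-D3(BJ)/def2-SVP lowers the barrier, counted from the reactant at its lowest located minimum, by 1.1 kcal/mol, both in electronic energy in the gas phase. In the remaining pair, set against B3LYP-D3(BJ)/def2-SVP, M06-2X/6-31G(d)//B3LYP-D3(BJ)/def2-SVP raises the barrier, counted from the reactant at its lowest located minimum, by 3.6 kcal/mol, both in electronic energy in the gas phase. And for the level that closes the pair, set against B3LYP-D3(BJ)/def2-SVP, M06-2X/def2-TZVP//B3LYP-D3(BJ)/def2-SVP raises the barrier, counted from the reactant at its lowest located minimum, by 4.0 kcal/mol, both in electronic energy in the gas phase.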